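Look at what sits around the reacting atoms in `N[C:2](O[CH:8](N)[CH2:6][NH2:3])=[O:7]>>N[C:2]1([OH:7])O[CH:8]1N.[NH:3]=[CH2:6]`. You have one molecule, a carbamate: C2 carries an amino group, the double-bonded O7 and an oxygen that links it to C8. Sorted by what happens to the bonds, this step stands with steps that start from one molecule, from a public data set, recomputed at one level, in which likewise a carbon-carbon bond forms, a hydrogen-oxygen bond forms, a carbon-carbon bond breaks, a hydrogen-nitrogen bond breaks, a carbon-nitrogen single bond becomes a double bond and a carbon-oxygen double bond becomes a single bond. For the class it counts which bonds change and which of them share an atom, nothing else in the molecule; no member has more than 10 non-hydrogen atoms.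

What sits at the other end of that link? C8 bears a hydrogen, an amino group and the methylene carbon C6, and C6 carries the amino nitrogen N3, with H3 as one of its two hydrogens. Where does H3 go? The N3-H3 bond breaks and the O7-H3 bond forms. And the carbon skeleton? C8-C6 breaks and C8-C2 forms. C6-N3 rises to a double bond and C2-O7 drops to a single bond. At the saddle point, C2, O7, H3, N3, C6 and C8 form a ring of six atoms. What do you end up with? Two molecules: C6 and N3 end up in methanimine, with N3 now bearing one hydrogen, and the other product holds a new three-membered ring of C2, C8 and the linking oxygen. In that ring C2 bears its amino group and the new hydroxyl group of O7 and the former H3, and C8 bears its hydrogen and amino group.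

The two barriers told here count from the minimum at the reactant end of the path; in this class one molecule passes through the saddle point; all at B3LYP-D3(BJ)/def2-SVP in the gas phase, the geometries and harmonic frequencies too. Vibrations keep half a quantum each even at absolute zero: the zero-point energy; its change on the way to the saddle point goes into the barrier. The electronic barrier of this step, 86.9 kcal/mol, becomes 82.5 kcal/mol with zero-point energy: the correction amounts to -4.4 kcal/mol. The class is counted over 53 steps: their median correction is -3.3 kcal/mol, and four in five of them fall between -4.6 kcal/mol and -1.9 kcal/mol; the step told here lies inside that range. On a further step of the class take 3.3 kcal/mol off the electronic barrier and keep a margin of 1.4 kcal/mol: that held in at least four of five counted steps. Checked on this step itself: 83.6 kcal/mol from the rule, 82.5 kcal/mol from the calculation, a distance of 1.1 kcal/mol, inside the margin.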